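Let us begin at the reactant end of the path, with every bond as drawn. Here is the whole reaction, with the reacting atoms labelled: `CC/[CH:3]=[N+:6](/C)[O-:1].C[Se][CH:4]=[CH2:8]>>CC[C@@H:3]1[N:6](C)[O:1][C@@H:4]([Se]C)[CH2:8]1`. As drawn, from left to right, this step is a 1,3-dipolar cycloaddition of a nitrone to an alkene.

Take the left partner. C3 carries an ethyl group and a hydrogen, and a double bond joins it to N6. N6 holds a methyl group and a positive formal charge, and it is bonded to O1, which holds the negative formal charge. Now the right partner: C4 bears the methylseleno group and a hydrogen, and a double bond joins it to C8, the methylene end.

Compare the two sides of the arrow and you can read off what must happen. Two new bonds form: C3-C8 and O1-C4. C3-N6 drops to a single bond, and C8-C4 drops to a single bond. Follow the ring round in the drawn product: C3, N6, O1, C4, C8 and back to C3, five atoms in all, with the ethyl group on C3, the methyl group on N6 and the methylseleno group on C4. The path you are about to follow runs through an endo transition state, with methylseleno as the reference group. The drawing leaves open how high the barrier is and where on the path the transition state lies, so those are the things to ask along the way.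

To walk the path you need two conventions. For the energies, here the level is B3LYP-D3(BJ)/def2-SVP in the gas phase, energies are told in electronic energy and a barrier is measured from the complex of the two partners, save where something else is named. For the bonds, bond orders are Wiberg bond orders in the IAO basis and charges are IAO charges.

Keep your eye on the two new bonds, C3-C8 and O1-C4. 24% of the way along the stretch of the path in which the bonds change, the electronic energy at B3LYP-D3(BJ)/def2-SVP in the gas phase lies 12.3 kcal/mol above the complex of the two partners; C3-C8 measures 2.42 Å (bond order 0.15), O1-C4 measures 2.44 Å (0.13).

Where does the transition state lie? The transition state lies at 47% of the stretch of the path in which the bonds change. And how high is it? The calculation gives a barrier of 17.1 kcal/mol at B3LYP-D3(BJ)/def2-SVP in the gas phase, in electronic energy, above the complex of the two partners. Beside it stands a barrier of 20.1 kcal/mol at ωB97M-V/def2-TZVP//B3LYP-D3(BJ)/def2-SVP in the gas phase, in electronic energy, above the complex of the two partners.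

How far have the two forming bonds come at that saddle point? The two forming bonds have made 39% of their change in bond order at the transition state, on average: by that measure (under 40% early, over 60% late) it is early; where it lies on the way, in per cent of the stretch, is another measure. The path has a single stage.

Now move on along the path and look again at C3-C8 and O1-C4. 77% of the way along the stretch of the path in which the bonds change, the electronic energy at B3LYP-D3(BJ)/def2-SVP in the gas phase lies 3.2 kcal/mol above the complex of the two partners; C3-C8 measures 1.70 Å (bond order 0.86), O1-C4 measures 1.90 Å (0.65).

At 77% of that stretch the path is not yet at its end: the energy there lies 23.9 kcal/mol above the minimum at the product end of the path. For the step as drawn, you get a -20.7 kcal/mol reaction energy at B3LYP-D3(BJ)/def2-SVP in the gas phase, in electronic energy, between the minima at the two ends of the path.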